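A: Here is the step as drawn: `CCC[C@H:9]([CH:8]=[CH2:4])[O:6][C:1](C)=[CH2:7]>>CCC/[CH:9]=[CH:8]/[CH2:4][CH2:7][C:1](C)=[O:6]`. C9 carries a propyl chain, a hydrogen, the oxygen O6 and a vinyl group made of C8 and C4. C1 carries a methyl group and stands between O6 and the methylene end C7.

B: So O6 links two unsaturated arms?

A: Yes. C1 is double-bonded to C7 and C8 is double-bonded to C4, with O6 and C9 between them. C7 and C4 are both terminal methylene ends, and neither side of the reaction has a ring as drawn.

B: What does the product side look like?

A: O6 is a ketone oxygen on C1, and C1 keeps its methyl group. C7 and C4 are two methylene units joined in an open chain. C9 and C8 share a double bond, drawn trans, with the propyl chain on C9 and C4 on C8.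

B: Then what has to happen to get there?

A: A new bond joins the methylene ends C7 and C4, and the link between O6 and C9 is lost. The double bonds change place as well, one onto O6 and one onto C9.

B: And the stereocentre?

A: C9 is a stereocentre in the reactant. In the product it is a carbon of the double bond, bearing one hydrogen and the propyl chain.

B: What shape does the saddle point take?

A: In the calculation C7, C1, O6, C9, C8 and C4 form a ring of six atoms at the transition state, and that ring is a boat.

B: How high is that saddle point?

A: No structure was relaxed in a solvent: each number there rests on single points at the gas-phase geometries and is set against the gas phase; energies are electronic, at B3LYP-D3(BJ)/def2-SVP, the barrier counted from the minimum at the reactant end of the path; 0.5 kcal/mol or less counts as about the same. The calculation gives a barrier of 27.6 kcal/mol in the gas phase.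

B: The conductor-like model lowers the barrier by 1.4 kcal/mol in acetonitrile and lowers it by 0.7 kcal/mol in toluene.

A: SMD lowers the barrier by 1.2 kcal/mol in acetonitrile and lowers it by 0.9 kcal/mol in toluene.

B: Which of the two continuum models is used, the conductor-like one or SMD, moves the barrier by no more than 0.5 kcal/mol for either solvent.

A: By charge is meant the IAO charge.

B: The labelled atoms are C7, C1, O6, C9, C8 and C4, the chain from the methylene end on C1 through the oxygen to the end of the vinyl group, and at them C7-C4 forms, O6-C9 breaks, C1-O6 and C9-C8 each rise to a double bond, and C7-C1 and C8-C4 each drop to a single bond.

A: The labelled atoms bear about as much charge, whatever its sign, at the transition state as at the reactant end of the path. Take 100 steps computed alike whose labelled atoms bear about as much charge, signs aside, at the transition state: acetonitrile in the conductor-like model lowers the barrier in 47 of them, leaves it about the same in 35 and raises it in 18; this step is among the 47 with the lower barrier; in SMD acetonitrile lowers this step's barrier.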